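`[CH:8]#[N+:4][NH-:6].C[C:3]#[C:9]C#N`

Two bonds have to be made: C8-C3 forms and N6-C9 forms. No bond of either drawn molecule is broken outright.

What are the two molecules? One is `[CH:8]#[N+:4][NH-:6]`, a chain of three heavy atoms whose ends are C8, which bears a hydrogen, and N6, drawn with a negative formal charge beside the positive N4. The other is `C[C:3]#[C:9]C#N`, an alkyne with a methyl group on C3 and a cyano group on C9.

Which end meets which? C8 goes to the methyl-bearing C3, and N6 goes to the cyano-bearing C9. The product is `C[c:3]1[cH:8][n:4][nH:6][c:9]1C#N`, a ring of five atoms as drawn, with the methyl group and the cyano group on neighbouring ring carbons.

What is the shape at the saddle point? There the reacting atoms C8, N4, N6, C9 and C3 form a ring of five atoms. This geometry, like those of the minima on both sides, was optimised at B3LYP-D3(BJ)/def2-SVP in the gas phase; every other level named below is a single point on those structures.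

How is an energy counted here? In what follows, energies are given in electronic energy at B3LYP-D3(BJ)/def2-SVP in the gas phase, unless something else is named, and a barrier is counted from the separated molecules.

How high is the barrier at the geometry's own level? The calculation finds a barrier in electronic energy above the separated molecules at B3LYP-D3(BJ)/def2-SVP in the gas phase that comes to 5.9 kcal/mol.

What comes out for the same saddle point at the next level? A single point yields a barrier in electronic energy above the separated molecules at M06-2X/6-311+G(d,p)//B3LYP-D3(BJ)/def2-SVP in the gas phase that comes to 8.6 kcal/mol.

And at the third level? Here the result is a barrier in electronic energy above the separated molecules at ωB97X-D/def2-TZVP//B3LYP-D3(BJ)/def2-SVP in the gas phase that comes to 10.9 kcal/mol.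

What does the ring closure release? At the geometry's own level the step has a -104.6 kcal/mol reaction energy in electronic energy between the separate, relaxed molecules of the two sides at B3LYP-D3(BJ)/def2-SVP in the gas phase. The second level assigns it a -106.0 kcal/mol reaction energy in electronic energy between the separate, relaxed molecules of the two sides at M06-2X/6-311+G(d,p)//B3LYP-D3(BJ)/def2-SVP in the gas phase. The third level assigns it a -106.5 kcal/mol reaction energy in electronic energy between the separate, relaxed molecules of the two sides at ωB97X-D/def2-TZVP//B3LYP-D3(BJ)/def2-SVP in the gas phase.

How large are the shifts of the barrier against the geometry's own level? For the second level, set against B3LYP-D3(BJ)/def2-SVP, M06-2X/6-311+G(d,p)//B3LYP-D3(BJ)/def2-SVP raises the barrier, counted from the separated molecules, by 2.7 kcal/mol, both in electronic energy in the gas phase.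

For the third level, set against B3LYP-D3(BJ)/def2-SVP, ωB97X-D/def2-TZVP//B3LYP-D3(BJ)/def2-SVP raises the barrier, counted from the separated molecules, by 5.0 kcal/mol, both in electronic energy in the gas phase.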